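What does the step `COC(OC)/[C:1]([CH:2](OC)OC)=[O+:7]/[O-:9]>>COC(OC)[C:1](=[C:2](OC)OC)[O:7][OH:9]` do at its reacting atoms, and how large is its barrier? H2-O9 has to be made and H2-C2 has to be broken. The step drawn here, read from left to right, is a 1,4-shift of a hydrogen from the syn alkyl group of a carbonyl oxide to its end oxygen. The reactant is that carbonyl oxide: C1 is the carbonyl carbon, double-bonded to O7, and O7 is singly bonded to the end oxygen O9. O7 bears a formal positive charge and O9 a formal negative charge. Besides C2 and O7, C1 carries a dimethoxymethyl group. C2 is the alkyl carbon joined to C1; it is the carbon of a second dimethoxymethyl group, with two methoxy groups and H2 as its substituents. H2 is the one hydrogen on C2, and O9 bears no hydrogen in the reactant. In the product, C2-C1 rises to a double bond, and C2 bears its two methoxy groups and C1 alone. C1-O7 drops to a single bond, and both formal charges are gone. O9 now bears the former H2, and C1 carries a new hydroperoxy group through O7. One level throughout, B3LYP-D3(BJ)/def2-SVP, gas phase, geometries and harmonic frequencies included; in this class one molecule passes through the saddle point; each barrier is taken from the reactant at its lowest located minimum. A barrier with zero-point energy is the electronic barrier plus the change in the energy that vibrations retain at absolute zero. This step's barrier: 19.6 kcal/mol in electronic energy, 16.4 kcal/mol with zero-point energy; the correction is -3.2 kcal/mol. Over 52 counted steps of the class: a median correction of -2.7 kcal/mol, -3.1 kcal/mol to -2.4 kcal/mol for four in five; this step's correction lies under that range. Taking 2.7 kcal/mol off the electronic barrier of each of these steps gave the one with zero-point energy to within 0.4 kcal/mol in at least four cases in five: the margin to keep. Tried on this step: 19.6 kcal/mol with 2.7 kcal/mol taken off comes to 16.9 kcal/mol; the calculation gives 16.4 kcal/mol: 0.5 kcal/mol off, outside the margin.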